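`CCC[CH2:5][OH:1].CC[C:6](C(F)F)=[O:2]`

C5 of `CCC[CH2:5][OH:1]` carries a propyl chain, the oxygen O1 and the hydrogen H5, and O1 carries the hydrogen H1. C6 of `CC[C:6](C(F)F)=[O:2]` carries an ethyl group and a difluoromethyl group, and it is double-bonded to O2. The whole step is drawn as `CCC[CH2:5][OH:1].CC[C:6](C(F)F)=[O:2]>>CCC[CH:5]=[O:1].CC[C@H:6](C(F)F)[OH:2]`.

Two hydrogens change partners. H5-C5 breaks and H5-C6 forms, while O1-H1 breaks and H1-O2 forms. C5-O1 rises to a double bond, and C6-O2 drops to a single bond.

The step drawn here, read from left to right, is an uncatalysed transfer of two hydrogens from an alcohol to a carbonyl group.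

How high is the saddle point of this step? Does its height stay the same number when the kind of energy changes, or when the level does? And where does the step end?

The height comes first, and it needs a setting. The setting, unless another is named: electronic energy, ωB97M-V/def2-TZVP//B3LYP-D3(BJ)/def2-SVP, the gas phase, with a barrier measured from the separated molecules. Here the calculation finds a 26.7 kcal/mol barrier above the separated molecules, in electronic energy at ωB97M-V/def2-TZVP//B3LYP-D3(BJ)/def2-SVP in the gas phase.

What happens when the bare electronic energy gives way to other kinds? Zero-point energy is the vibrational energy that a molecule retains even in its lowest vibrational state. Once it is included, the step has a 23.8 kcal/mol barrier above the separated molecules, in electronic energy with zero-point energy at ωB97M-V/def2-TZVP//B3LYP-D3(BJ)/def2-SVP in the gas phase. Enthalpy comes next, with a 23.1 kcal/mol barrier above the separated molecules, in enthalpy at ωB97M-V/def2-TZVP//B3LYP-D3(BJ)/def2-SVP in the gas phase.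

And what of free energy? The harmonic treatment yields a 36.7 kcal/mol barrier above the separated molecules, in free energy (harmonic, 1 atm) at ωB97M-V/def2-TZVP//B3LYP-D3(BJ)/def2-SVP in the gas phase. Handling the low modes differently yields a 37.5 kcal/mol barrier above the separated molecules, in free energy (low modes after Grimme, 1 atm) at ωB97M-V/def2-TZVP//B3LYP-D3(BJ)/def2-SVP in the gas phase. The standard state is the remaining choice. With the harmonic treatment, the step then has a 34.8 kcal/mol barrier above the separated molecules, in free energy (harmonic, 1 M) at ωB97M-V/def2-TZVP//B3LYP-D3(BJ)/def2-SVP in the gas phase. With the low modes after Grimme, it has a 35.6 kcal/mol barrier above the separated molecules, in free energy (low modes after Grimme, 1 M) at ωB97M-V/def2-TZVP//B3LYP-D3(BJ)/def2-SVP in the gas phase.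

What does the level do when the geometries stay as they are? With the saddle point and the minima on both sides kept as optimised at B3LYP-D3(BJ)/def2-SVP, the barrier in electronic energy above the separated molecules in the gas phase comes to 18.1 kcal/mol at B3LYP-D3(BJ)/def2-SVP, 21.1 kcal/mol at B3LYP-D3(BJ)/6-31G(d), 19.9 kcal/mol at PBE0-D3(BJ)/def2-TZVP, 25.3 kcal/mol at ωB97X-D/def2-TZVP and 26.7 kcal/mol at ωB97M-V/def2-TZVP.

Each of these levels can also be set against the level of the geometry. To begin with, in electronic energy in the gas phase, the change from B3LYP-D3(BJ)/def2-SVP to B3LYP-D3(BJ)/6-31G(d)//B3LYP-D3(BJ)/def2-SVP raises the barrier, counted from the separated molecules, by 3.0 kcal/mol. Next, in electronic energy in the gas phase, the change from B3LYP-D3(BJ)/def2-SVP to PBE0-D3(BJ)/def2-TZVP//B3LYP-D3(BJ)/def2-SVP raises the barrier, counted from the separated molecules, by 1.8 kcal/mol. Then, in electronic energy in the gas phase, the change from B3LYP-D3(BJ)/def2-SVP to ωB97X-D/def2-TZVP//B3LYP-D3(BJ)/def2-SVP raises the barrier, counted from the separated molecules, by 7.2 kcal/mol.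

Where does the step lead? The path ends with a reaction energy that comes to -3.4 kcal/mol between the minima at the two ends of the path, in electronic energy at ωB97M-V/def2-TZVP//B3LYP-D3(BJ)/def2-SVP in the gas phase. It also shows a reaction energy that comes to -2.3 kcal/mol between the minima at the two ends of the path, in electronic energy at B3LYP-D3(BJ)/def2-SVP in the gas phase.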